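The forecaster thought first of what the two drawn molecules would have to pay in order to join. The step as drawn is `C[C:1](=[CH2:8])/[CH:4]=[CH:3]/Cl.C[C:7]#[C:9]C#N>>C[C:1]1=[CH:4][C@@H:3](Cl)[C:7](C)=[C:9](C#N)[CH2:8]1`. As drawn, from left to right, this step is a Diels-Alder reaction with an alkyne as the dienophile. Partner A is `[CH2:8]=[C:1](C)/[CH:4]=[CH:3]/Cl`, which bears C1, C3, C4 and C8, and partner B is `C[C:7]#[C:9]C#N`, which bears C7 and C9. Partner A carries a methyl group on C1 and a chlorine on C3, and partner B carries a methyl group on C7 and a cyano group on C9. Two bonds form, C8-C9 and C3-C7, and they close a six-membered carbon ring made of C1, C4, C3, C7, C9 and C8. No bond breaks. As drawn, C8-C1 and C4-C3 drop to single bonds, C1-C4 rises to a double bond, and the triple bond C9-C7 ends as a double bond.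

The forecaster reasoned that the cost would lie in bending the four-carbon chain of partner A into shape, in pyramidalizing the reacting termini and in the entropy of bringing two molecules together. It argued that the cyano group would draw electron density out of the triple bond and, mistakenly, that this would leave C9 the more electrophilic alkyne carbon; in fact the cyano group makes the far carbon, C7, the more electrophilic one. C7 with its methyl group was thought to be shielded and, on that mistaken premise, comparatively electron-rich. The forecaster thought that the chlorine on C3 would push lone-pair density through the chain and make the unsubstituted end C8 the most nucleophilic carbon. The methyl group on C1 was expected to reinforce that polarization. It concluded, from its mistaken premise about the alkyne, that C8 and C9 would be the electronically matched pair. It expected C8-C9 to be the shorter of the two forming bonds at the transition state and C3-C7 the longer. The forecaster reasoned that a single activating group would fix the electronic part of the barrier and that the lost translational and rotational freedom would add an entropic cost on top. It argued that two strong sigma bonds would form at the expense of weaker pi bonds and that the step would be strongly exothermic. It concluded that the transition state should sit on the reactant side as an early one.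

The saddle point carries a single imaginary frequency of 445i cm-1. Of the stretching of the two forming bonds in the imaginary mode, C8-C9 makes up 52%. The optimised geometry has C8-C9 measuring 2.27 Å at the transition state, and the forecast of 2.15 Å for C8-C9 proved 0.12 Å too short, which counts as a hit. At the other new bond the calculation has C3-C7 measuring 2.32 Å; the forecast of 2.35 Å for C3-C7 proved 0.03 Å too long, which counts as a hit. C3-C7 at the transition state, 2.32 Å, is longer than C8-C9, 2.27 Å. The finished ring has C8-C9 measuring 1.51 Å at the product end of the path and C3-C7 measuring 1.50 Å.

For the bonding, the bond orders are of Wiberg's kind, in the IAO basis and the charges are IAO charges, at B3LYP-D3(BJ)/def2-SVP. The two new bonds show C8-C9 with a bond order of 0.29 at the transition state and C3-C7 with a bond order of 0.29. The bonds of partner A show C8-C1 with a bond order of 1.53, C4-C3 with a bond order of 1.53 and C1-C4 with a bond order of 1.30. In partner B stands C9-C7 with a bond order of 2.30. C8-C9 has covered 29% of the way to its product bond order, and C3-C7 has covered 28% of the way to its product bond order. On average the two forming bonds stand at 28% of their change in bond order. As to the look of the transition state, the blind forecast that the transition state would be early holds: the transition state is early. At the transition state, C8-C9 and C3-C7 are about equally far along, and along the path the bonds change in one stage.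

For the energies that come next, unless something else is named, an energy here is a free energy (harmonic, 1 atm) at ωB97M-V/def2-TZVP on geometries from B3LYP-D3(BJ)/def2-SVP in the gas phase and a barrier is counted from the separated molecules. Among the frontier orbitals, the calculation has the HOMO of partner A at -6.4 eV at B3LYP-D3(BJ)/def2-SVP and the LUMO of partner B at -1.2 eV at B3LYP-D3(BJ)/def2-SVP. The opposite pairing uses the HOMO of partner B at -8.0 eV at B3LYP-D3(BJ)/def2-SVP and the LUMO of partner A at -1.0 eV at B3LYP-D3(BJ)/def2-SVP. The gap from the HOMO of partner A to the LUMO of partner B at B3LYP-D3(BJ)/def2-SVP, 5.2 eV, is smaller than the gap from the HOMO of partner B to the LUMO of partner A at B3LYP-D3(BJ)/def2-SVP, 7.0 eV. Between the partners, partner A has given up 0.12 e of charge at the transition state, and partner B has taken up 0.12 e of charge at the transition state.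

The energy of the saddle point can be split into the cost of deforming each partner and the attraction between them. The 16.2 kcal/mol of electronic energy to distort partner A, the 16.7 kcal/mol of electronic energy to distort partner B and the electronic interaction energy of -15.5 kcal/mol between them add up to the barrier of 17.4 kcal/mol in electronic energy above the separated molecules at B3LYP-D3(BJ)/def2-SVP in the gas phase. Across the whole step the calculation has a -47.7 kcal/mol reaction energy between the separate, relaxed molecules of the two sides, in free energy (harmonic, 1 atm) at ωB97M-V/def2-TZVP//B3LYP-D3(BJ)/def2-SVP in the gas phase. The climb to the saddle point stands at a barrier that comes to 35.6 kcal/mol above the separated molecules, in free energy (harmonic, 1 atm) at ωB97M-V/def2-TZVP//B3LYP-D3(BJ)/def2-SVP in the gas phase. The blind forecast of 30.0 kcal/mol for the barrier in free energy (harmonic, 1 atm) above the separated molecules at ωB97M-V/def2-TZVP//B3LYP-D3(BJ)/def2-SVP in the gas phase proved 5.6 kcal/mol too low.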